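Which bonds have to be made and broken in `COC(=O)[C:3](C#N)=[N+:2]=[N-:5].C[C:4]#[C:1]C(F)(F)F>>COC(=O)[C@@:3]1(C#N)[N:2]=[N:5][C:1](C(F)(F)F)=[C:4]1C`? C3-C4 forms and N5-C1 forms, and these are the two new bonds of the step. No bond breaks outright. C3-N2 drops to a single bond, and C4-C1 drops to a double bond.

Which atoms carry these labels? C3 is the diazo carbon of the first partner. It bears a methyl ester group and a cyano group, and it is double-bonded to N2. N2 is the inner nitrogen, with a formal positive charge, and N5 is the terminal nitrogen, with a formal negative charge. The second partner is an alkyne: C4 bears a methyl group, C1 bears a trifluoromethyl group, and a triple bond joins the two.

Which end meets which? As drawn, the diazo carbon C3 bonds to C4, the alkyne carbon with the methyl group. The terminal nitrogen N5 bonds to C1, the alkyne carbon with the trifluoromethyl group.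

What does the product look like? It is a ring of five atoms, in the order C3, N2, N5, C1, C4, and it carries no formal charges. C3 now has four different neighbours: the ester group, the cyano group, N2 and C4. It is a stereocentre, drawn with one defined configuration. The two nitrogens stand side by side in the ring, and N2-N5 is drawn double on both sides of the arrow. The methyl and trifluoromethyl groups stay on the ring's carbon-carbon double bond.

What stands between the two ends of the path? C3-C4 and N5-C1 form in the same step. At the transition state the reacting atoms form a ring of five atoms, and the ester carbonyl group is s-trans to the reacting C3-N2 double bond.

How high is the barrier to closing this ring?

No structure was relaxed in a solvent: each number there rests on single points at the gas-phase geometries and is set against the gas phase; energies are electronic, at B3LYP-D3(BJ)/def2-SVP, the barrier counted from the complex of the two partners; 0.5 kcal/mol or less counts as about the same. The calculation finds a barrier of 26.0 kcal/mol in the gas phase for this cycloaddition.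

Acetonitrile lowers the barrier by 0.3 kcal/mol in the conductor-like model and lowers it by 0.4 kcal/mol in SMD: both count as about the same as in the gas phase. Toluene lowers the barrier by 0.2 kcal/mol in the conductor-like model and leaves it unchanged to the tenth of a kcal/mol in SMD: both count as about the same as in the gas phase. Between the two solvents in the conductor-like model the barrier differs by 0.1 kcal/mol, which counts as about the same.

Charges are IAO charges. The labelled atoms are the diazo carbon C3, the nitrogens N2 and N5, and the alkyne carbons C4 and C1, and at them C3-C4 and N5-C1 form, C3-N2 drops to a single bond and C4-C1 drops to a double bond; N2-N5 is drawn double on both sides. At the transition state the labelled atoms bear 0.25 e less charge, signs aside, than at the reactant end of the path. Of every 100 steps computed alike whose labelled atoms bear over 0.10 e less charge, signs aside, at the transition state, acetonitrile in the conductor-like model lowers the barrier in 31, leaves it about the same in 36 and raises it in 33: this step is one of the 36 with about the same barrier; in SMD acetonitrile leaves this step's barrier about the same.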